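In the diene `CC[C:5]1=[CH:4][CH:9]=[CH:3]C1` the carbons C5, C4, C9 and C3 carry the two conjugated double bonds. C5 carries an ethyl group; C3 carries only a hydrogen, and a ring methylene joins the two ends. In the partner `[CH2:7]=[C:1](Cl)C=O` the double bond runs from C1, which bears both a chlorine atom and a formyl group, to the unsubstituted methylene end C7. The labelled reaction is `CC[C:5]1=[CH:4][CH:9]=[CH:3]C1.O=C[C:1](Cl)=[CH2:7]>>CC[C@:5]12C[C@H:3]([CH:9]=[CH:4]1)[C@:1](Cl)(C=O)[CH2:7]2`.

As drawn, two bonds form: C5-C7 is a new bond and C3-C1 is a new bond. C5-C4, C9-C3 and C7-C1 each drop to a single bond, while C4-C9 rises to a double bond. The substituted diene terminus is thus joined to the unsubstituted alkene carbon, and the product `CC[C@@]12C=C[C@@H](C1)[C@](Cl)(C=O)C2` is a bicyclic aldehyde. At the transition state the reacting atoms form a ring of six atoms; its shape is endo, with the formyl group s-cis to the C7-C1 double bond.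

How high is the barrier of this saddle point? From which starting point is it counted, and what do other levels of theory give on the same geometries? A convention is needed before any value is quoted: barriers are counted from the separated molecules; unless something else is named they are given in electronic energy, in the gas phase, at ωB97M-V/def2-TZVP//B3LYP-D3(BJ)/def2-SVP.

Under that convention the computed result is a barrier of 10.9 kcal/mol in electronic energy above the separated molecules at ωB97M-V/def2-TZVP//B3LYP-D3(BJ)/def2-SVP in the gas phase.

Is there another starting point for the count? With the other zero, the same saddle point has a barrier of 16.2 kcal/mol in electronic energy above the complex of the two partners at ωB97M-V/def2-TZVP//B3LYP-D3(BJ)/def2-SVP in the gas phase. For the level at which the geometries were optimised, counted from the complex of the two partners the barrier in electronic energy at B3LYP-D3(BJ)/def2-SVP in the gas phase is 7.8 kcal/mol higher than counted from the separated molecules. One caution: in a basis of this size each partner borrows the other's basis functions once the two are close, which lowers the complex and the transition state by a few kcal/mol against the separated molecules (basis-set superposition).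

There remains the level of theory. In the calculations, keeping the structures of the saddle point and of the minima on both sides as B3LYP-D3(BJ)/def2-SVP gave them, the barrier in electronic energy above the separated molecules in the gas phase is 4.6 kcal/mol at B3LYP-D3(BJ)/def2-SVP, 8.5 kcal/mol at B3LYP-D3(BJ)/def2-TZVP, 7.8 kcal/mol at M06-2X/6-311+G(d,p), 2.2 kcal/mol at PBE0-D3(BJ)/def2-SVP and 10.9 kcal/mol at ωB97M-V/def2-TZVP. Referred to the geometry's own level, going from B3LYP-D3(BJ)/def2-SVP to B3LYP-D3(BJ)/def2-TZVP//B3LYP-D3(BJ)/def2-SVP, in electronic energy in the gas phase, raises the barrier, counted from the separated molecules, by 3.9 kcal/mol. With another functional, going from B3LYP-D3(BJ)/def2-SVP to M06-2X/6-311+G(d,p)//B3LYP-D3(BJ)/def2-SVP, in electronic energy in the gas phase, raises the barrier, counted from the separated molecules, by 3.2 kcal/mol. For the remaining level, going from B3LYP-D3(BJ)/def2-SVP to PBE0-D3(BJ)/def2-SVP//B3LYP-D3(BJ)/def2-SVP, in electronic energy in the gas phase, lowers the barrier, counted from the separated molecules, by 2.4 kcal/mol.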